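The forecaster had the drawn structures, the list of bonds that change, and the question to answer. It had no geometry, no energy and no bond order of any kind. The two reactants are the imine `[H]/[N:1]=[CH:2]/C` and the hydrazine-type compound `C=[C:3](C)[N:9](N)[NH2:4]`. The products are the amine `C=[C:3](C)[CH:2](C)[NH2:1]` and the small nitrogen chain `[H]/[N:4]=[N:9]\N`. Read off the drawings, C3-C2 forms and H4-N1 forms, while N9-C3 breaks and N4-H4 breaks. In the drawings, N9-N4 rises to a double bond. Likewise C2-N1 drops to a single bond. At the transition state the reacting atoms form a ring of six atoms: N1, C2, C3, N9, N4 and H4.

On the barrier, the forecaster reasoned that cutting the bond between N9 and a vinyl carbon should be costly. It thought that C3 would have to swap its nitrogen partner for C2 in an awkward front-side manner. It expected the neighbouring alkene to ease that somewhat. The forecaster judged the imine to be only weakly electrophilic at C2, though it thought N1 basic enough to take the hydrogen. A favourable approach of the two reactants was expected to take a little off the height.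

On the geometry, the forecaster expected the hydrogen transfer to run ahead of the heavy atoms, since a protonated N1 should activate C2. H4 should therefore sit slightly closer to N1 than the middle between the two nitrogens. For C3-C2 the forecaster pictured a distance usual for a carbon-carbon bond forming in a tight ring with a migrating vinyl carbon. The forecaster assumed nearly balanced energetics, and it concluded that the transition state would be central.

The energies are electronic energies at B3LYP-D3/TZVP in the gas phase, each side as the set optimised it, each molecule on its own: the energies and the saddle point come from the RGD1 data set, which assigned the saddle point to this reaction with a trained classifier and reports no path followed from it at a DFT level. Ours are the bond orders (Wiberg, IAO basis) and the IAO charges, at B3LYP-D3(BJ)/def2-SVP on the set's geometries.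

The carbon-carbon contact comes up as the opening item of the geometry. The optimised saddle point has a C3-C2 distance of 2.19 Å at the transition state. On that contact, the forecast of 2.05 Å for C3-C2 came out 0.14 Å too short, which counts as a hit. The bond that C3 gives up stands beside it, with an N9-C3 distance of 2.25 Å. Next is the hydrogen between the two nitrogens. The calculation places it with an H4-N1 distance of 1.52 Å and an N4-H4 distance of 1.10 Å. The forecast of 1.25 Å for H4-N1 came out 0.27 Å too short.

The bond orders describe the same picture in another currency. For the two new bonds, the bond order of H4-N1 at the transition state, 0.25, is smaller than that of C3-C2, 0.36. For the two old ones, the bond order of N9-C3 at the transition state, 0.35, is smaller than that of N4-H4, 0.65. The two bonds that only change their order show an N9-N4 bond order of 1.38 at the transition state and a C2-N1 bond order of 1.55.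

Each bond order can be set against its values in reactant and product, which gives a share of the change. On the carbon side of the ring, C3-C2 has made 37% of its change in bond order at the transition state, and N9-C3 has made 66% of its change in bond order. On the hydrogen side, H4-N1 has made 27% of its change in bond order, and N4-H4 has made 30% of its change in bond order. The forecast that the hydrogen transfer would run ahead of the heavy atoms does not hold. One bond stands out among the four: at the transition state, N9-C3 is further along than C3-C2, and at the transition state, N9-C3 is further along than N4-H4. Over the whole ring, on average the four forming and breaking bonds stand at 40% of their change in bond order at the transition state. As to where the saddle point sits between the two sides, the blind forecast that the transition state would be central does not hold: this is an early transition state.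

That leaves the energies. Between reactants and products the calculation finds a reaction energy that comes to -8.3 kcal/mol. At this level, with each molecule on its own, the reaction is more downhill than the near balance that the forecaster assumed. For the way back there is a reverse barrier above the separate products that comes to 64.1 kcal/mol. In the forward direction the saddle point gives a barrier above the separate reactants that comes to 55.8 kcal/mol. Regarding this height, the blind forecast of 46.0 kcal/mol for the barrier came out 9.8 kcal/mol too low. A second calculation, at the more reliable ωB97M-V/def2-TZVP//B3LYP-D3(BJ)/def2-SVP and with each molecule at its lowest located minimum, gives this step a forward barrier of 69.9 kcal/mol.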